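Question: how does `C[N-:2][N+:6]#[C:8]C(=O)OC` add to `[CH:3]#[CH:1]` to give `COC(=O)c1ccn(C)n1`, where does the transition state lie on the path, and how high is the barrier?

Answer. Two bonds have to be made, and none is broken outright. C8-C3 forms between the carbon that bears the ester group and one carbon of the alkyne. N2-C1 forms between the nitrogen that bears the methyl group and a formal negative charge and the other alkyne carbon. With labels the whole change is `COC(=O)[C:8]#[N+:6][N-:2]C.[CH:3]#[CH:1]>>COC(=O)[c:8]1[n:6][n:2](C)[cH:1][cH:3]1`. The atoms C8, N6 and N2 come from the one partner, C3 and C1 from the other, so a ring closes, and the product as drawn holds a ring of five atoms with two nitrogens side by side. Inside this ring the multiple bonds give way as well: C8-N6, drawn as a triple bond in the reactant, and C3-C1, the triple bond of the alkyne, are both drawn as ring bonds in the product.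

Three things remain open. Does the path pass through one stage or through several? Where on it does the transition state stand? How high is the climb?

Some conventions come before the numbers. For everything that is said of bonds and their progress, the bond orders are of Wiberg's kind, in the IAO basis and the charges are IAO charges. For the energies, the level is B3LYP-D3(BJ)/def2-SVP in the gas phase and the energies are given in electronic energy, unless something else is named; a barrier is counted from the complex of the two partners.

As to the form of the path, the path has a single stage. The reacting atoms form a ring of five atoms at the transition state.

Now walk along the path from the reactant end and watch the two distances across the gap between the partners. In the calculation, at 1% of the stretch of the path in which the bonds change the electronic energy at B3LYP-D3(BJ)/def2-SVP in the gas phase is 5.1 kcal/mol above the complex of the two partners, with C8-C3 at 2.55 Å (bond order 0.08), N2-C1 at 2.69 Å (0.06).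

The next thing to find is the top of the energy profile. On this path the transition state comes at 19% of the stretch of the path in which the bonds change, and judged by how far the bond changes have come, the transition state is early. What do the two new contacts look like there? The computed geometry answers: at 19% of the stretch of the path in which the bonds change the electronic energy at B3LYP-D3(BJ)/def2-SVP in the gas phase is 7.1 kcal/mol above the complex of the two partners, with C8-C3 at 2.28 Å (bond order 0.22), N2-C1 at 2.54 Å (0.15).

How do the two new bonds proceed beyond the top? For the carbon-carbon contact, C8-C3 reaches half of its change at 42% of the stretch of the path in which the bonds change. For the nitrogen-carbon contact, N2-C1 reaches half of its change at 56% of that stretch.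

The height of the climb is a 7.1 kcal/mol barrier in electronic energy above the complex of the two partners at B3LYP-D3(BJ)/def2-SVP in the gas phase. A single-point energy on the same geometries yields a 10.0 kcal/mol barrier in electronic energy above the complex of the two partners at ωB97M-V/def2-TZVP//B3LYP-D3(BJ)/def2-SVP in the gas phase.

What is left is the product end, where the look goes to the ring bonds that have closed and to the energy set free. There the computed path shows that at 97% of the stretch of the path in which the bonds change the electronic energy at B3LYP-D3(BJ)/def2-SVP in the gas phase is 91.1 kcal/mol below the complex of the two partners, with C8-C3 at 1.44 Å (bond order 1.24), N2-C1 at 1.52 Å (1.14).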